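`C[SiH2:6][CH2:7]/[CH:8]=[CH:3]/C#N>>C[SiH2:6][C@H:3](C#N)[CH:8]=[CH2:7]`

`C[SiH2:6][CH2:7]/[CH:8]=[CH:3]/c1ccc(F)cc1>>C[SiH2:6][C@H:3](c1ccc(F)cc1)[CH:8]=[CH2:7]`

Read from left to right, both reactions drawn here are of one class: each is a 1,3-silyl shift of an allylsilane.

The single change between the two structures is the group on C3: the cyano member carries a cyano group on that carbon, and the 4-fluorophenyl member carries a 4-fluorophenyl group, bonded through a ring carbon. The rest of the two reactants is identical. In each, the silicon atom Si6 bears a methyl group and two hydrogens and is bonded to the methylene carbon C7. C7 is joined to C8, and C8 is joined to C3 by a double bond; C8 and C3 each hold one hydrogen. In both reactions, the Si6-C3 bond forms and the Si6-C7 bond breaks. In the same step, as drawn, C7-C8 rises to a double bond and C8-C3 drops to a single bond. The changed group therefore sits directly on an atom that gains a bond, and it remains on C3 in the product. Each product is again an allylsilane: C3 now holds Si6, one hydrogen, the group and C8, which makes it a stereocentre, while C8 and C7 form a terminal vinyl group.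

The level and the medium stay the same throughout: B3LYP-D3(BJ)/def2-SVP, in the gas phase; both kinds of energy rest on the geometries computed at B3LYP-D3(BJ)/def2-SVP, and the harmonic frequencies are computed there too; the two barriers have one kind of zero: the reactant at its lowest located minimum; no lower barrier is named where the two lie within 1.0 kcal/mol; for the free energies every molecule counts as an ideal gas at 1 atm and 298.15 K.

In electronic energy the barrier is 46.1 kcal/mol for the cyano member and 47.9 kcal/mol for the 4-fluorophenyl member; the cyano member's is the lower by 1.8 kcal/mol.

In free energy, the cyano member has a barrier of 46.3 kcal/mol and the 4-fluorophenyl member one of 48.2 kcal/mol; the cyano member's is the lower by 1.9 kcal/mol.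

With the change of the kind of energy the cyano member's barrier moves by +0.2 kcal/mol and the 4-fluorophenyl member's by +0.3 kcal/mol; the 4-fluorophenyl member's barrier less the cyano member's makes a gap of +1.8 kcal/mol before the change and of +1.9 kcal/mol after, a move of 0.1 kcal/mol.

With 245 pairs of 186 reactions of this class counted, 0.4 kcal/mol is the median size of a barrier's move and 0.3 kcal/mol that of a gap's; eight of ten gaps move by 0.6 kcal/mol or less; the order that is called in electronic energy, in 158 pairs, stands in free energy in 145, is turned round in none and is too close to call in 13; this pair is one of those counted.

When a further pair of the class is taken up, the gap in electronic energy stands for the gap in free energy, give or take 0.6 kcal/mol in eight cases of ten; a barrier by itself moves by 0.4 kcal/mol in the median, more than a gap (0.3 kcal/mol) but less than twice as far; how true the harmonic treatment is lies outside these numbers.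

This pair's own move of the gap, 0.1 kcal/mol, lies within the 0.6 kcal/mol of eight in ten; and the order stands: the lower barrier is the cyano member's in electronic energy and in free energy.

How often such an estimate holds was counted on some computed cases of the class; for further cases it may hold less often.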